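Which bonds have to be made and broken in `C1CC([NH2+:1][BH3-:7])C1.C/[CH:5]=[N:4]/C>>C1CC([NH:1][BH2:7])C1.C[CH2:5][NH:4]C`? As drawn, from left to right, this step is a transfer of two hydrogens from an amine borane to an imine. Read the two hydrogens off the labels and you have it: H1-N4 forms, H7-C5 forms, H1-N1 breaks and B7-H7 breaks. What does each molecule bring to those bonds? Take `[BH3-:7][NH2+:1]C1CCC1` to start with. N1 carries a formal plus charge and stands on a four-membered carbon ring; it bears B7, H1 and a second hydrogen. B7 carries a formal minus charge and bears H7 and two other hydrogens. Now look at `C/[CH:5]=[N:4]/C`, where you find a double bond between C5 and N4. C5 bears a methyl group and one hydrogen, and N4 bears a methyl group. And what is new at the end? C5-N4 drops to a single bond in `C[CH2:5][NH:4]C`, where C5 now bears the former H7 and N4 bears the former H1. In `[BH2:7][NH:1]C1CCC1`, N1 and B7 are neutral as drawn. B3LYP-D3(BJ)/def2-SVP, gas phase, for energies, geometries and harmonic frequencies alike; in this class two molecules meet at the saddle point, and both barriers count from the separated molecules. At absolute zero the vibrations still hold energy, the zero-point energy; its change up to the saddle point corrects the electronic barrier. -1.8 kcal/mol: that is the correction of this step, whose barrier is 6.3 kcal/mol in electronic energy and 4.5 kcal/mol with zero-point energy. 78 steps of the class are counted: their median correction is -1.3 kcal/mol, and four of five run from -1.9 kcal/mol to -0.8 kcal/mol; this step's correction lies inside that range. For a further step of the class: its electronic barrier less 1.3 kcal/mol, margin 0.6 kcal/mol: enough in at least four of five counted steps. Applied here the rule yields 5.0 kcal/mol, the calculation 4.5 kcal/mol; that leaves 0.5 kcal/mol, which is inside the margin. This step's electronic barrier is better taken from ωB97M-V/def2-TZVP, which on the same geometries gives 14.3 kcal/mol.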